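`C1CC1[c:8]1[n:9][n:3][cH:5][n:10][n:4]1.[CH:7]#[CH:11]>>C1CC1[C@@:8]12[N:9]=[N:3][C@@H:5]([N:10]=[N:4]1)[CH:7]=[CH:11]2`

`C1COC([c:8]2[n:9][n:3][cH:5][n:10][n:4]2)O1.[CH:7]#[CH:11]>>C1COC([C@:8]23[N:9]=[N:3][C@H:5]([N:10]=[N:4]2)[CH:7]=[CH:11]3)O1`

The pair shown is made of two reactions of a single class: each time, from left to right as drawn, a Diels-Alder reaction of an azine with an alkyne.

The cyclopropyl member and the 1,3-dioxolan-2-yl member have the same reacting atoms and the same changes of bonds. On the left-hand side of each stand two molecules: the alkyne, with C7 and C11, and a six-membered ring of four nitrogens and two carbons, running C8, N9, N3, C5, N10, N4. C5 carries a hydrogen and C8 a substituent. On the right-hand side stands one bicyclic molecule with C8 and C5 as bridgeheads, joined by three bridges of two atoms each: N9 and N3, N4 and N10, C11 and C7. Two new bonds form, C5-C7 and C8-C11. The drawing shows no pair of bonded atoms parted. C7-C11 is triple on the left and double on the right. Each of N3-N9 and N10-N4 rises to a double bond. Each of C5-N3, C5-N10, N4-C8 and N9-C8 drops to a single bond. The changed group is the substituent on C8: a cyclopropyl group in the cyclopropyl member, a 1,3-dioxolan-2-yl group in the 1,3-dioxolan-2-yl member. On both sides it stands directly on C8, an atom whose bonds change and one end of the new bond C8-C11.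

Two reaction energies within 1.0 kcal/mol of each other are too close to call; otherwise the more negative one is named as the lower; the same structures, those optimised in the gas phase, are used in both media; what is compared throughout is the electronic reaction energy at B3LYP-D3(BJ)/def2-SVP; for both members the reaction energy is taken between the separate, relaxed molecules of the two sides, right-hand side less left-hand side.

Taken in the gas phase, the reaction energy is -38.8 kcal/mol in the cyclopropyl member's case and -43.7 kcal/mol in the 1,3-dioxolan-2-yl member's; the two differ by 4.9 kcal/mol, with the 1,3-dioxolan-2-yl member the lower.

In a conductor-like polarizable continuum model of acetonitrile, -35.1 kcal/mol is computed as the reaction energy of the cyclopropyl member, -40.5 kcal/mol as that of the 1,3-dioxolan-2-yl member; the 1,3-dioxolan-2-yl member's reaction energy is the lower of the two, by 5.4 kcal/mol.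

The difference, the 1,3-dioxolan-2-yl member's reaction energy less the cyclopropyl member's, is what a formal exchange would cost or give: the 1,3-dioxolan-2-yl member's reaction forwards together with the cyclopropyl member's backwards.

Between the gas phase and the conductor-like model of acetonitrile the shifts in reaction energy are +3.7 kcal/mol for the cyclopropyl member, +3.2 kcal/mol for the 1,3-dioxolan-2-yl member: the difference goes from -4.9 kcal/mol to -5.4 kcal/mol, a change of 0.5 kcal/mol.

For this class the count runs over 100 pairs, which draw on 84 reactions: one reaction energy shifts by 3.2 kcal/mol and a pair's difference by 0.4 kcal/mol (median sizes); in eight pairs out of ten the difference changes by 0.7 kcal/mol at most; of 82 pairs with a lower member in the gas phase, that member is still the lower in the conductor-like model of acetonitrile in 74, the other one in none, and the call is too close in 8; this pair is one of the pairs counted for the class.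

If a further pair from the class is to be judged, the difference in the gas phase serves as the estimate in the conductor-like model of acetonitrile, to within 0.7 kcal/mol eight times out of ten; in 74 of the 82 ranked pairs the lower member stays the same; a difference changes by 0.4 kcal/mol in the median, a reaction energy on its own shifts by 3.2 kcal/mol: at least twice as much; the 0.7 kcal/mol reflects how the differences scatter, not how accurate the continuum model is.

Held against that rule, this pair's difference changes by 0.5 kcal/mol, within the rule's 0.7 kcal/mol; and the 1,3-dioxolan-2-yl member keeps the lower reaction energy from the gas phase to the conductor-like model of acetonitrile.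

How often such an estimate holds was counted on some computed cases of the class; for further cases it may hold less often.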